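On the reacting atoms of `O=C[CH2:2][C:1](=O)[CH3:6]>>[CH4:6].O=C[CH:2]=[C:1]=O`, the drawing puts a methyl group and a ketone oxygen on C1, and an aldehyde group, H2 and a second hydrogen on C2. This step is classed by the bonds that change in it: a carbon-hydrogen bond forms, a carbon-carbon bond breaks, a carbon-hydrogen bond breaks and a carbon-carbon single bond becomes a double bond; the other members are steps that start from one molecule, taken from two public data sets and computed anew, that share this pattern. The class takes in which changing bonds share an atom and leaves out all else in a structure; in size the members go up to 10 non-hydrogen atoms. The reactant is a single molecule, a four-carbon chain with two carbonyl groups, and C2 is the methylene carbon between them. C6 is the methyl carbon, and among the heavy atoms its one neighbour is C1. C1 is also the neighbour of C2, and C2 and C6 share no bond of their own in the drawing. The C6-C1 bond breaks, which takes the methyl carbon off the ketone carbon. The C2-H2 bond breaks as well. The C6-H2 bond forms, and this gives C6 its fourth hydrogen and makes methane, the first of the two products. At the saddle point, C1, C2, H2 and C6 form a ring of four atoms. The C1-C2 bond rises to a double bond. The second product is a ketene bearing an aldehyde group: C1 now bears a double bond to its oxygen and a double bond to C2, and C2 bears the aldehyde group and one hydrogen. Measured from the minimum at the reactant end of the path, the two barriers share one level, B3LYP-D3(BJ)/def2-SVP, which also gave geometries and harmonic frequencies; the gas counts as ideal, 1 atm, 298.15 K; in this class one molecule passes through the saddle point. Three terms lead from the electronic barrier to the free energy of activation: zero-point energy, thermal enthalpy, and minus the temperature times the entropy, each as a change. -3.7 kcal/mol: that is the correction of this step, whose barrier is 81.7 kcal/mol in electronic energy and 78.0 kcal/mol in free energy. Four in five of 270 counted steps of the class show a correction from -6.1 kcal/mol to -2.0 kcal/mol, median -3.1 kcal/mol; this step's correction lies inside that range. With only the electronic barrier of a further step in hand: take off 3.1 kcal/mol, keep 3.0 kcal/mol as margin; at least four of five counted steps lay inside. Applied here the rule yields 78.6 kcal/mol, the calculation 78.0 kcal/mol; that leaves 0.6 kcal/mol, which is inside the margin.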